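Start with what you can read off the drawing. The first molecule is the nitrone `CC(=O)/[CH:2]=[N+:9](/C)[O-:8]`. Its carbon C2 carries an acetyl group and one hydrogen, and it is double-bonded to N9. N9 carries a methyl group and a formal positive charge, and it is bonded to O8, which carries a formal negative charge. The acetyl group therefore stands directly on one end of the C2, N9, O8 chain, and the other end is the oxygen. The second molecule is cyclopropene, `C1[CH:4]=[CH:3]1`. Its alkene carbons, C3 and C4, each carry one hydrogen, and both are bonded to one methylene carbon. The double bond lies inside a ring of three atoms.

Which bonds have to change? C2-C4 forms and O8-C3 forms. C2-N9 drops to a single bond, and C4-C3 drops to a single bond. The product holds a new five-membered ring of C2, N9, O8, C3 and C4, fused to the three-membered ring at C3 and C4.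

Where, then, is the fork? Both paths make these same bonds, and they go by the names exo and endo. The exo path leads to `CC(=O)[C@H:2]1[C@H:4]2C[C@H:3]2[O:8][N:9]1C` and the endo path leads to `CC(=O)[C@@H:2]1[C@H:4]2C[C@H:3]2[O:8][N:9]1C`. As drawn, these two products differ only in the configuration at C2.

What would you expect from the structures alone? The forecaster mistakenly pictured the acetyl group over the small ring on the endo path, though the drawn endo product has that group trans to the methylene carbon. It also mistakenly pictured only the hydrogen on C2 facing the methylene carbon on the exo path, though the drawn exo product has the acetyl group cis to that carbon. Working from that picture, the forecaster argued that repulsion from the methylene hydrogens would outweigh any weak attractive contacts with the carbonyl. The forecaster expected that the exo path would have the lower barrier, and it thought that the small bridge would keep the gap limited.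

Barriers are counted from the separated molecules; unless something else is named they are given in electronic energy, in the gas phase, at ωB97M-V/def2-TZVP//B3LYP-D3(BJ)/def2-SVP. The blind forecast that the exo path would have the lower barrier does not hold: the barrier in electronic energy above the separated molecules at ωB97M-V/def2-TZVP//B3LYP-D3(BJ)/def2-SVP in the gas phase on the exo path, 8.7 kcal/mol, is higher than that on the endo path, 6.1 kcal/mol. Now the size of the gap: the blind forecast of 1.5 kcal/mol for the gap by which the exo path would lie below the other, both barriers taken in electronic energy above the separated molecules at ωB97M-V/def2-TZVP//B3LYP-D3(BJ)/def2-SVP in the gas phase, came out 4.1 kcal/mol too large.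

Where does that leave the two paths? The endo path is favoured over the exo path, of the paths computed, and the barrier in electronic energy above the separated molecules at ωB97M-V/def2-TZVP//B3LYP-D3(BJ)/def2-SVP in the gas phase of the exo path lies 2.6 kcal/mol above that of the endo path.

What do the two transition states look like? In both, the acetyl carbonyl group is s-trans to the reacting C2-N9 double bond, and in each the reacting atoms form a ring of five atoms. By bond order is meant the Wiberg bond order in the IAO basis, by charge the IAO charge, at B3LYP-D3(BJ)/def2-SVP. The transition state is early in both paths. Now take the two new bonds, C2-C4 and O8-C3. C2-C4 and O8-C3 are about equally far along at the exo transition state, and C2-C4 and O8-C3 are about equally far along at the endo transition state.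

You will want to compare the paths atom by atom as well, at C2, O8, C4 and C3. The two paths are about the same in the share of its change in bond order that C2-C4 has made, the share of its change in bond order that O8-C3 has made, the charge on C2, the charge on O8, the charge on C4 and the charge on C3, all at the transition state.

Now step past the transition states to the two products. The reaction energy in electronic energy between the separate, relaxed molecules of the two sides at ωB97M-V/def2-TZVP//B3LYP-D3(BJ)/def2-SVP in the gas phase on the exo path, -56.8 kcal/mol, is lower than that on the endo path, -54.5 kcal/mol.

Finally, take the two barriers from the geometry calculation itself. The barrier in electronic energy above the separated molecules at B3LYP-D3(BJ)/def2-SVP in the gas phase on the endo path, 2.3 kcal/mol, is lower than that on the exo path, 4.6 kcal/mol.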